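Take the groups on the reacting atoms straight from the drawing: `COC(=O)[N-:1]/[N+:5](C)=[N:4]/C.C1[CH:6]=[CH:3]1>>COC(=O)[N:1]1[N:5](C)[N:4](C)[C@H:6]2C[C@@H:3]12`. As drawn, from left to right, this step is a 1,3-dipolar cycloaddition of an azimine to an alkene.

The left-hand molecule is a chain of three nitrogens, N1, N5 and N4. What sits on each of them? N1 carries a methoxycarbonyl group and the formal negative charge. N5, the middle atom, carries a methyl group and the formal positive charge. N4 carries a methyl group too, and a double bond joins it to N5. The right-hand molecule is cyclopropene: C6 and C3 share the double bond of a three-membered ring closed by a methylene group. Which atoms do you pair up? You join the two ends of the nitrogen chain to the two alkene carbons: N4-C6 forms, and N1-C3 forms. What happens to the double bonds? N4-N5 drops to a single bond, and C6-C3 drops to a single bond. What do you have on the product side? You have one neutral molecule with two rings: a five-membered ring of N1, N5, N4, C6 and C3, fused through C6-C3 to a three-membered ring that holds the methylene group. The formal charges of the left-hand molecule are gone. C6 and C3 are stereocentres in the product as drawn.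

A reaction energy here is the product side's energy less the reactant side's, taken between the separate, relaxed molecules of the two sides; throughout this class two molecules become one; the geometries, the harmonic frequencies and the energies all come from one level, B3LYP-D3(BJ)/def2-SVP in the gas phase; each species counts as an ideal gas at 1 atm, 298.15 K. This step's reaction energy: -69.0 kcal/mol in electronic energy, -50.4 kcal/mol in free energy; the correction is +18.6 kcal/mol. Two molecules end as one, so free motion has turned into vibration: the entropy term alone comes to +14.9 kcal/mol; beside the entropy term stands +3.7 kcal/mol of zero-point energy and thermal enthalpy. Over 22,021 computed steps of every class in which two molecules become one (up to 28 non-hydrogen atoms), around a median of +18.1 kcal/mol, four in five of the corrections lie from +16.1 kcal/mol to +19.7 kcal/mol; so a step of no known class is estimated by its electronic reaction energy plus 18.1 kcal/mol, with 2.0 kcal/mol as the margin. The margin is too narrow for some kinds of joining, though, whose correction is only about 15 kcal/mol. Narrowed to this class (232 counted steps) the median correction is +19.0 kcal/mol and four in five fall between +17.4 kcal/mol and +19.8 kcal/mol; this step's own correction lies inside that range. To estimate the reaction energy in free energy of a further step of this class, add 19.0 kcal/mol to its electronic reaction energy and allow 1.6 kcal/mol, as far as that range reaches from the median; the two margins come from how far the corrections scatter; the error of the level itself is in neither. For this step the count of molecules alone leads to -50.9 kcal/mol, the calculation to -50.4 kcal/mol: a gap of 0.5 kcal/mol, inside the count's margin of 2.0 kcal/mol. With the class's median instead, -69.0 kcal/mol plus 19.0 kcal/mol makes -50.0 kcal/mol, 0.4 kcal/mol away from the computed -50.4 kcal/mol, inside the class's margin of 1.6 kcal/mol; here the class's rule comes nearer.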